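`CC(=O)[C:7](C)=[N+:4]=[N-:1].C[C:3](C)=[S:5]`

The bonds to make are C7-S5 and N1-C3, and the reaction as drawn is `CC(=O)[C:7](C)=[N+:4]=[N-:1].C[C:3](C)=[S:5]>>CC(=O)[C@@:7]1(C)[N:4]=[N:1][C:3](C)(C)[S:5]1`. As drawn, from left to right, this step is a 1,3-dipolar cycloaddition of a diazo compound to a thiocarbonyl group. The diazo compound `CC(=O)[C:7](C)=[N+:4]=[N-:1]` has a chain of three atoms, C7, N4 and N1, with a formal plus charge on N4 and a formal minus charge on N1. C7 carries a methyl group and an acetyl group. The partner `C[C:3](C)=[S:5]` is thioacetone: C3 carries two methyl groups and a double bond to S5. C7-N4 drops to a single bond, and S5-C3 drops to a single bond. At the transition state the reacting atoms form a ring of five atoms, and the acetyl group is s-cis, with its oxygen on the same side of its bond to C7 as the double bond C7-N4. The product `CC(=O)[C@@:7]1(C)[N:4]=[N:1][C:3](C)(C)[S:5]1` is a neutral five-membered ring. In it C7 bears S5, N4, the methyl group and the acetyl group, and C3 bears S5, N1 and its two methyl groups. Measured from the separated molecules, the two barriers share one level, B3LYP-D3(BJ)/def2-SVP in the gas phase, which also gave geometries and harmonic frequencies; in this class two molecules meet at the saddle point. A barrier with zero-point energy is the electronic barrier plus the change in the energy that vibrations retain at absolute zero. On this step a correction of +1.3 kcal/mol links the electronic barrier, 4.8 kcal/mol, to the barrier with zero-point energy, 6.1 kcal/mol. Among 47 steps of this class the correction runs from +1.0 kcal/mol to +1.9 kcal/mol in four cases of five, with +1.4 kcal/mol as its median; the step told here lies inside that range. The class's lesson for a further step: electronic barrier plus 1.4 kcal/mol for the barrier with zero-point energy; a margin of 0.5 kcal/mol covered at least four in five counted steps. The rule's answer for this step is 6.2 kcal/mol, the calculated barrier 6.1 kcal/mol; they part by 0.1 kcal/mol: inside the margin.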